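We have one small molecule on the board, `C[CH:3]([OH:9])[C:1](O)(O)[CH:6]=O`, and we go round it atom by atom. C3 carries a methyl group, a hydrogen and the hydroxyl group whose oxygen is O9. Its neighbour C1 carries two hydroxyl groups of its own. The other neighbour of C1 is C6, the carbon of an aldehyde group, with its hydrogen and its carbonyl oxygen. So three carbons stand in a row, C3, C1 and C6, and each of them bears oxygen.

Now the whole change as drawn: `C[CH:3]([OH:9])[C:1](O)(O)[CH:6]=O>>C[CH:3]=[C:1](O)O.O=[CH:6][OH:9]`. One molecule goes in and two come out. On the right, C3 and C1 stand in one molecule with a double bond between them, and C1 still has both its hydroxyl groups. The other molecule holds C6 with its carbonyl oxygen, and O9 now sits on C6. Comparing the two sides, we can name what has to happen. C6-O9 is a new bond. C3-O9 breaks. C1-C6 breaks. C1-C3 rises to a double bond. No hydrogen changes its atom in the drawing. So O9 travels from one carbon to another, and the carbon that receives it is cut loose from C1. At the transition state the reacting atoms form a ring of four atoms: C1, C3, O9 and C6.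

That leaves things open, and we put them as questions. Where on the path does the transition state lie? How high is it? Do the bonds around that ring change together, or one after the other?

We need two conventions on the board. For the energies, barriers are counted from the minimum at the reactant end of the path; unless something else is named they are given in electronic energy, in the gas phase, at B3LYP-D3(BJ)/def2-SVP. For the bonds, by bond order is meant the Wiberg bond order in the IAO basis, by charge the IAO charge.

Our eye goes to O9, with its links to C3 and C6, and to C1-C6: At 51% of the stretch of the path in which the bonds change the electronic energy at B3LYP-D3(BJ)/def2-SVP in the gas phase is 52.0 kcal/mol above the minimum at the reactant end of the path, with C6-O9 at 1.60 Å (bond order 0.63), C1-C6 at 1.66 Å (0.75), C3-O9 at 1.97 Å (0.48).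

Where, then, is the top of the path? The transition state lies at 59% of the stretch of the path in which the bonds change, and judged by how far the bond changes have come, the transition state is central. The climb to that saddle point comes out as a barrier of 54.6 kcal/mol in electronic energy above the minimum at the reactant end of the path at B3LYP-D3(BJ)/def2-SVP in the gas phase. Beside it stands a barrier of 58.4 kcal/mol in electronic energy above the minimum at the reactant end of the path at ωB97M-V/def2-TZVP//B3LYP-D3(BJ)/def2-SVP in the gas phase.

Now the question of order. Do the changes fall into separate stages? Along the path the bonds change in one stage. Which bonds travel as a pair? Along the path C6-O9 and C3-O9 change together. As for C1-C6, along the path C6-O9 changes before C1-C6, and along the path C1-C6 lags behind C3-O9. Where does each bond reach its midway mark? C6-O9 is half changed at 48% of the stretch of the path in which the bonds change, C3-O9 is half changed at 51% of that stretch, and C1-C6 is half changed at 67% of that stretch.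

The next place to look is the pair C6-O9 and C1-C6, with C3-O9 beside them: At 98% of the stretch of the path in which the bonds change the electronic energy at B3LYP-D3(BJ)/def2-SVP in the gas phase is 17.6 kcal/mol above the minimum at the reactant end of the path, with C6-O9 at 1.34 Å (bond order 1.08), C1-C6 at 2.28 Å (0.09), C3-O9 at 2.44 Å (0.01). The point at 98% of that stretch is not the path's end: its energy stands 22.8 kcal/mol above the minimum at the product end of the path. The calculation gives a -5.2 kcal/mol reaction energy in electronic energy between the minima at the two ends of the path at B3LYP-D3(BJ)/def2-SVP in the gas phase.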